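`C1C[C:8](=[CH2:5])[C:1]1=[CH2:4].c1cc(C[CH:2]=[O:7])ccn1`

The bonds of this step change in a ring of six atoms at the saddle point, C4, C1, C8, C5, O7 and C2, and the reaction as drawn is `C1C[C:8](=[CH2:5])[C:1]1=[CH2:4].c1cc(C[CH:2]=[O:7])ccn1>>c1cc(C[C@H:2]2[CH2:4][C:1]3=[C:8](CC3)[CH2:5][O:7]2)ccn1`. The step drawn here, read from left to right, is a hetero-Diels-Alder reaction of a diene with a heterodienophile. The diene `[CH2:4]=[C:1]1CC[C:8]1=[CH2:5]` carries two methylene ends, C4 on C1 and C5 on C8, and C1 and C8 are neighbours in a four-membered carbon ring. The heterodienophile `[O:7]=[CH:2]Cc1ccncc1` offers the aldehyde group C2-O7, and a pyridine ring stands on the methylene group next to C2. Read from the drawing, C4-C2 forms and C5-O7 forms. C2-O7 drops to a single bond, C4-C1 and C8-C5 each drop to a single bond, and C1-C8 rises to a double bond. The product holds a new six-membered ring with one oxygen atom, fused to the four-membered ring at C1 and C8. The transition state is exo. The saddle point and the minima on both sides were optimised at B3LYP-D3(BJ)/def2-SVP in gas phase, and the other levels are single points on those geometries. How high is the barrier of this step? How far does that number differ from level to level, and how far does the reaction energy differ?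

Energies are given in electronic energy at B3LYP-D3(BJ)/def2-SVP in the gas phase and a barrier is counted from the separated molecules, unless something else is named. Three other levels stand beside the level of the geometries. Two of them share one basis set, with the dispersion term absent from the first of the pair and present in the second; the third single point keeps the dispersion term on a further basis set. For the first of the pair, in electronic energy in the gas phase, the change from B3LYP-D3(BJ)/def2-SVP to B3LYP/6-31G(d)//B3LYP-D3(BJ)/def2-SVP raises the barrier, counted from the separated molecules, by 8.0 kcal/mol. For the second, in electronic energy in the gas phase, the change from B3LYP-D3(BJ)/def2-SVP to B3LYP-D3(BJ)/6-31G(d)//B3LYP-D3(BJ)/def2-SVP lowers the barrier, counted from the separated molecules, by 1.2 kcal/mol. For the third single point, in electronic energy in the gas phase, the change from B3LYP-D3(BJ)/def2-SVP to B3LYP-D3(BJ)/def2-TZVP//B3LYP-D3(BJ)/def2-SVP raises the barrier, counted from the separated molecules, by 3.9 kcal/mol. Now the barriers themselves, in the same order of levels. One set of structures, the saddle point and the minima on both sides as optimised at B3LYP-D3(BJ)/def2-SVP, gives a barrier in electronic energy above the separated molecules in the gas phase of 17.8 kcal/mol at B3LYP-D3(BJ)/def2-SVP, 25.8 kcal/mol at B3LYP/6-31G(d), 16.6 kcal/mol at B3LYP-D3(BJ)/6-31G(d) and 21.7 kcal/mol at B3LYP-D3(BJ)/def2-TZVP.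

Now the reaction energies, taken in the same order. The level of the geometries yields a reaction energy that comes to -24.2 kcal/mol in electronic energy between the separate, relaxed molecules of the two sides at B3LYP-D3(BJ)/def2-SVP in the gas phase. The first of the pair comes with a reaction energy that comes to -18.6 kcal/mol in electronic energy between the separate, relaxed molecules of the two sides at B3LYP/6-31G(d)//B3LYP-D3(BJ)/def2-SVP in the gas phase. The second of the pair comes with a reaction energy that comes to -24.4 kcal/mol in electronic energy between the separate, relaxed molecules of the two sides at B3LYP-D3(BJ)/6-31G(d)//B3LYP-D3(BJ)/def2-SVP in the gas phase. The third single point closes the row with a reaction energy that comes to -17.5 kcal/mol in electronic energy between the separate, relaxed molecules of the two sides at B3LYP-D3(BJ)/def2-TZVP//B3LYP-D3(BJ)/def2-SVP in the gas phase. Outside that comparison, ωB97M-V/def2-TZVP, which benchmarks usually find more accurate, gives this step a barrier of 23.6 kcal/mol and a reaction energy of -25.6 kcal/mol on the same geometries.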